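In `C[N:9](C)[CH:2](O)[C-:4]=[NH2+:8]` the carbon C2 carries four different neighbours: a hydrogen, a hydroxyl group, the dimethylamino nitrogen N9 and the carbon C4. C4 is drawn with a formal negative charge and a double bond to N8, which bears two hydrogens and a formal positive charge. Apart from C2 and N8, C4 has no further substituent. In the product `C[N:9](C)/[C:4]([NH2:8])=[CH:2]\O` the dimethylamino group stands on C4, N8 is a neutral amino group, and C2 keeps its hydrogen and its hydroxyl group.

Reading one drawing against the other gives the bonds that must change. N9-C4 forms and N9-C2 breaks, so the dimethylamino group moves from one carbon to its neighbour. C4-N8 drops to a single bond, and C4-C2 rises to a double bond. At the saddle point the reacting atoms N9, C2 and C4 form a ring of three atoms.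

The whole reaction is `C[N:9](C)[CH:2](O)[C-:4]=[NH2+:8]>>C[N:9](C)/[C:4]([NH2:8])=[CH:2]\O`. Two questions are open for a shift of this kind: how high is the climb to the three-membered arrangement, and how does that number move when the level of theory is changed while the structures are kept? For the energies a convention is needed: the level is B3LYP-D3(BJ)/def2-SVP in the gas phase and the energies are given in electronic energy, unless something else is named; a barrier is counted from the minimum at the reactant end of the path.

For the climb at the geometry's own level the calculation gives a 35.9 kcal/mol barrier in electronic energy above the minimum at the reactant end of the path at B3LYP-D3(BJ)/def2-SVP in the gas phase. For the energy change across the step it gives a -29.9 kcal/mol reaction energy in electronic energy between the minima at the two ends of the path at B3LYP-D3(BJ)/def2-SVP in the gas phase.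

The nearest relative by name is the same level with the dispersion term left out. Here the calculation gives a 35.8 kcal/mol barrier in electronic energy above the minimum at the reactant end of the path at B3LYP/def2-SVP//B3LYP-D3(BJ)/def2-SVP in the gas phase, with a -30.0 kcal/mol reaction energy in electronic energy between the minima at the two ends of the path at B3LYP/def2-SVP//B3LYP-D3(BJ)/def2-SVP in the gas phase. As for the correction itself, at B3LYP-D3(BJ)/def2-SVP, in electronic energy, the D3(BJ) dispersion term moves the barrier, counted from the minimum at the reactant end of the path, by 0.1 kcal/mol, which counts as about the same.

The remaining level differs in both parts of its name. For the step as a whole the calculation gives a -26.8 kcal/mol reaction energy in electronic energy between the minima at the two ends of the path at ωB97M-V/def2-TZVP//B3LYP-D3(BJ)/def2-SVP in the gas phase. For the climb it gives a 38.6 kcal/mol barrier in electronic energy above the minimum at the reactant end of the path at ωB97M-V/def2-TZVP//B3LYP-D3(BJ)/def2-SVP in the gas phase. How does this stand against the starting value? By the calculation, going from B3LYP-D3(BJ)/def2-SVP to ωB97M-V/def2-TZVP//B3LYP-D3(BJ)/def2-SVP, in electronic energy in the gas phase, raises the barrier, counted from the minimum at the reactant end of the path, by 2.7 kcal/mol.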